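Stand with me at the reactant end of the path, where every bond is still as drawn. The molecule is `[H]/[O+]=[C-:4]\[O:8][C:5](C)(C)[CH:1](C)O`. Read it from left to right. C4 is a carbon that carries a formal negative charge. It sits between a protonated oxygen with a formal positive charge and the oxygen O8. O8 is bonded to C5, which carries two methyl groups. C5 is bonded to C1, and C1 carries a methyl group, a hydroxyl group and the hydrogen H1.

What comes out at the other end? Two molecules: formic acid, `O[CH:4]=[O:8]`, and an enol, `C[C:1](O)=[C:5](C)C`. Compare the two sides and you can name the bonds. C4-H1 forms. C1-H1 breaks, and C5-O8 breaks as well. C4-O8 rises to a double bond, and so does C1-C5, while the bond between C4 and the protonated oxygen drops to a single bond. You can trace the reacting atoms around: C4, O8, C5, C1, H1 and back to C4, a ring of five atoms at the transition state.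

That leaves you with questions. Where on the path does the transition state lie? How high is it? Does H1 let go of C1 as it takes hold of C4, or are these separate events?

Two conventions come before any number. For the energies, the level is B3LYP-D3(BJ)/def2-SVP in the gas phase and the energies are given in electronic energy, unless something else is named; a barrier is counted from the minimum at the reactant end of the path. For the bonds, charges are IAO charges and bond orders are Wiberg bond orders in the IAO basis.

Now walk along the path. At our first stop, look at the hydrogen H1 and its two carbon neighbours, and then at the link between C5 and O8: 24% into the stretch of the path in which the bonds change, the electronic energy at B3LYP-D3(BJ)/def2-SVP in the gas phase stands at 14.9 kcal/mol above the minimum at the reactant end of the path; C4-H1 is 1.89 Å long (bond order 0.09), C1-H1 is 1.11 Å long (0.81), C5-O8 is 1.66 Å long (0.73).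

Where is the top? By the computed path, the transition state comes at 68% of the stretch of the path in which the bonds change. How high is it? The climb comes out as a barrier of 23.5 kcal/mol in electronic energy above the minimum at the reactant end of the path at B3LYP-D3(BJ)/def2-SVP in the gas phase. On the same geometries, the second method yields a barrier of 32.3 kcal/mol in electronic energy above the minimum at the reactant end of the path at ωB97M-V/def2-TZVP//B3LYP-D3(BJ)/def2-SVP in the gas phase.

Which of the bonds has come how far at that top? Comparing the oxygen's bond with the new bond to hydrogen, C5-O8 is further along than C4-H1 at the transition state. Against the old bond to hydrogen the result reads alike: at the transition state, C5-O8 is further along than C1-H1.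

Move on past the top to our second stop. Keep your eye on the same three bonds, above all on where H1 now stands between C1 and C4: 75% into the stretch of the path in which the bonds change, the electronic energy at B3LYP-D3(BJ)/def2-SVP in the gas phase stands at 23.1 kcal/mol above the minimum at the reactant end of the path; C4-H1 is 1.59 Å long (bond order 0.34), C1-H1 is 1.27 Å long (0.54), C5-O8 is 2.12 Å long (0.28).

One question is still open, the one about the two bonds of H1. What does the hydrogen do on its way across the ring? The calculation finds that along the path C1-H1 and C4-H1 change together.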